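`[H]/[N:3]=[N+:6](/C)[CH-:8]C.[CH4:7]`

Five atoms make up the ring in which the bonds change at the transition state: C8, N6, N3, H7 and C7. What has to be known next is what stands on either side of the arrow. The reaction is `[H]/[N:3]=[N+:6](/C)[CH-:8]C.[CH4:7]>>C[CH:8]([N:6](C)[NH2:3])[CH3:7]`. One partner, `[H]/[N:3]=[N+:6](/C)[CH-:8]C`, has three linked heavy atoms at its centre: N3 carries a hydrogen and is double-bonded to N6, N6 carries a methyl group and a formal positive charge, and C8 carries a methyl group, a hydrogen and a formal negative charge. The other partner, `[CH4:7]`, is methane, with H7 as one of the four hydrogens on C7. The product, `C[CH:8]([N:6](C)[NH2:3])[CH3:7]`, has no formal charges; C8 now holds two methyl groups, one of them C7, and N3 holds two hydrogens, one of them the former H7.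

Read off the drawings, two bonds form, C8-C7 and N3-H7, and one breaks, C7-H7. N6-N3 drops to a single bond. In the ring, H7 passes from C7 to N3, and C7 joins C8. A drawing leaves the rest open, and a sceptic asks for it piece by piece. How high is the barrier? Where on the path does the transition state lie? Is there a halt on the way? Do the bonds change together or one after the other?

Each answer needs its terms. The level is B3LYP-D3(BJ)/def2-SVP in the gas phase and the energies are given in electronic energy, unless something else is named; a barrier is counted from the complex of the two partners. The bond orders are of Wiberg's kind, in the IAO basis and the charges are IAO charges.

The things to inspect in the ring are three: the gap between the two carbons, the gap between nitrogen and the travelling hydrogen, and the carbon-hydrogen bond that is to go. 2% into the stretch of the path in which the bonds change, the electronic energy at B3LYP-D3(BJ)/def2-SVP in the gas phase stands at 13.0 kcal/mol above the complex of the two partners; C8-C7 is 2.68 Å long (bond order 0.04), N3-H7 is 1.83 Å long (0.07), C7-H7 is 1.08 Å long (0.90).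

One point of the path leaves the summit unlocated. Where is it? The transition state lies at 35% of the stretch of the path in which the bonds change. Is that position central, or does it lean to one side? Judged by how far the bond changes have come, the transition state is central. What does the ring look like there, with the same three bonds in view? 35% into the stretch of the path in which the bonds change, the electronic energy at B3LYP-D3(BJ)/def2-SVP in the gas phase stands at 39.1 kcal/mol above the complex of the two partners; C8-C7 is 2.47 Å long (bond order 0.34), N3-H7 is 1.25 Å long (0.53), C7-H7 is 1.50 Å long (0.42).

How high is that summit, and is one method enough to trust it? Two numbers are needed. The path's own figure is a barrier of 39.1 kcal/mol in electronic energy above the complex of the two partners at B3LYP-D3(BJ)/def2-SVP in the gas phase. Set beside it is a barrier of 40.2 kcal/mol in electronic energy above the complex of the two partners at ωB97M-V/def2-TZVP//B3LYP-D3(BJ)/def2-SVP in the gas phase.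

Does the transfer of H7 come apart into two events, with one bond lost in the first and the other made in the second? Along the path N3-H7 and C7-H7 change together. Is there a place where the system stops, with an intermediate to be named? The path has a single stage. That leaves the carbon-carbon bond. How does C8-C7 stand against the other two at the transition state? At the transition state, N3-H7 is further along than C8-C7. Likewise, C7-H7 is further along than C8-C7 at the transition state.

The last thing to inspect is the same trio of bonds at the far limit of the stretch. 100% into the stretch of the path in which the bonds change, the electronic energy at B3LYP-D3(BJ)/def2-SVP in the gas phase stands at 0.0 kcal/mol above the complex of the two partners; C8-C7 is 1.89 Å long (bond order 0.89), N3-H7 is 1.02 Å long (0.90), C7-H7 is 2.16 Å long (0.02). The point at 100% of that stretch is not the path's end: its energy stands 26.1 kcal/mol above the minimum at the product end of the path. The calculation gives a reaction energy of -26.1 kcal/mol in electronic energy between the minima at the two ends of the path at B3LYP-D3(BJ)/def2-SVP in the gas phase.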